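The forecaster could see the structures, the bonds that change, the level and the medium. It could see no number of the calculation, neither an energy nor a distance nor a charge, and this discussion begins from the same place. The step is drawn as `CC(C)O/[CH:5]=[CH:1]/[CH2:7][B:4](Cl)Cl>>CC(C)O[C@@H:5]([CH:1]=[CH2:7])[B:4](Cl)Cl`. As drawn, from left to right, this step is a 1,3-borotropic shift of an allylboron compound.

On the left, B4 carries two chlorines and is bonded to the methylene carbon C7. C7 is joined to C1, C1 is double-bonded to C5, and C5 bears the isopropoxy oxygen. On the right, B4 is bonded to C5, which keeps that oxygen, and the double bond now joins C1 and C7. B4-C5 forms and B4-C7 breaks. C7-C1 rises to a double bond and C1-C5 drops to a single bond. The drawing gives neither the height of the barrier nor the distances at the transition state, and these are the matters on which the forecast committed itself.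

From the structures alone, the forecaster reasoned that boron with two chlorines would be strongly electron-deficient, with an empty p orbital. The forecaster mistakenly thought that the isopropoxy group would make C5 the electron-rich terminus of the alkene and the natural point of attack for that orbital; in this enol ether the electron-rich carbon is C1. The donation was expected, on that mistaken premise, to ease the shift, and the chlorines were expected to sharpen the Lewis acidity of boron in the same direction. Against this, the forecaster argued that the oxygen-to-alkene conjugation of the reactant would be lost in the product. The forecaster judged that the two effects would roughly cancel, and that the transition state should therefore be central. The two boron-carbon bonds were expected to be similar in length, with the one to C5 slightly the shorter, and both should be stretched beyond a normal boron-carbon single bond. The forecaster expected a free-energy barrier between the barrierless extreme and what a thermally forbidden shift would require.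

Distances offer the most direct comparison with the structures. The path opens with B4-C7 measuring 1.56 Å at the reactant end of the path, and the optimised transition state has B4-C7 measuring 1.95 Å at the transition state. The forecast of 2.20 Å for B4-C7 turned out 0.25 Å too long. For the bond that forms, the product end of the path has B4-C5 measuring 1.59 Å at the product end of the path, and the transition state has B4-C5 measuring 1.72 Å at the transition state. On this second distance, the forecast of 2.15 Å for B4-C5 turned out 0.43 Å too long. B4-C5 at the transition state, 1.72 Å, is shorter than B4-C7, 1.95 Å.

For the electronic description of the same structure, charges are IAO charges and bond orders are Wiberg bond orders in the IAO basis, at B3LYP-D3(BJ)/def2-SVP. The optimised geometry carries a bond order of 0.68 for B4-C5 at the transition state and a bond order of 0.50 for B4-C7. The carbon chain has a bond order of 1.38 for C7-C1 next to a bond order of 1.14 for C1-C5. Against the two ends of the path, B4-C5 has made 71% of its change in bond order, and B4-C7 has made 52% of its change in bond order. The two forming and breaking bonds have made 61% of their change in bond order on average. The blind forecast that the transition state would be central does not hold: the transition state is late. At the transition state, B4-C5 is further along than B4-C7, and the path has a single stage.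

Charges can be read at two points of the path. For boron the calculation has a charge of 0.19 e on B4 at the reactant end of the path and a charge of 0.11 e on B4 at the transition state. For C7 the pair is a charge of -0.40 e on C7 at the reactant end of the path and a charge of -0.29 e on C7 at the transition state. For C5 the pair is a charge of 0.07 e on C5 at the reactant end of the path and a charge of 0.00 e on C5 at the transition state.

Energies enter here: the level is B3LYP-D3(BJ)/def2-TZVP//B3LYP-D3(BJ)/def2-SVP in the gas phase, the energies are given in free energy (low modes after Grimme, 1 atm) and a barrier is counted from the minimum at the reactant end of the path, unless something else is named. The balance of the step comes to an 8.4 kcal/mol reaction energy at B3LYP-D3(BJ)/def2-TZVP//B3LYP-D3(BJ)/def2-SVP in the gas phase, in free energy (low modes after Grimme, 1 atm), between the minima at the two ends of the path. Two continuum treatments of the medium bear on the climb: the barrier, counted from the reactant at its lowest located minimum, falls by 2.4 kcal/mol on the way from the gas phase into a conductor-like polarizable continuum model of acetonitrile, at B3LYP-D3(BJ)/def2-SVP, in electronic energy, and the barrier, counted from the reactant at its lowest located minimum, falls by 1.3 kcal/mol on the way from the gas phase into a conductor-like polarizable continuum model of toluene, at B3LYP-D3(BJ)/def2-SVP, in electronic energy. That leaves the height itself: level after level on the same structures (the saddle point and the minima on both sides, from B3LYP-D3(BJ)/def2-SVP), the barrier in free energy (low modes after Grimme, 1 atm) above the minimum at the reactant end of the path in the gas phase reads 27.8 kcal/mol at B3LYP-D3(BJ)/def2-SVP, 24.6 kcal/mol at PBE0-D3(BJ)/def2-TZVP, 25.4 kcal/mol at ωB97X-D/def2-SVP, 26.8 kcal/mol at ωB97X-D/def2-TZVP and 29.6 kcal/mol at B3LYP-D3(BJ)/def2-TZVP. The blind forecast of 13.0 kcal/mol for the barrier in free energy (low modes after Grimme, 1 atm) above the minimum at the reactant end of the path at B3LYP-D3(BJ)/def2-TZVP//B3LYP-D3(BJ)/def2-SVP in the gas phase turned out 16.6 kcal/mol too low.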